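`[H]/N=[CH:6]/[NH:3]C(=O)C(=C)C`

H3-H6 has to be made, and C6-H6 and N3-H3 have to be broken, in this one reaction: `[H]/N=[CH:6]/[NH:3]C(=O)C(=C)C>>C=C(C)C(=O)[N:3]=[C:6]=N.[H][H]`. A class here gathers steps in which the same bonds change; in this step a hydrogen-hydrogen bond forms, a carbon-hydrogen bond breaks, a hydrogen-nitrogen bond breaks and a carbon-nitrogen single bond becomes a double bond; its fellow members are steps that start from one molecule, from two public data sets, recomputed here. The class takes in which changing bonds share an atom and leaves out all else in a structure; in size the members go up to 8 non-hydrogen atoms.

The starting material is a single open-chain molecule, a formamidine with an acyl group on one nitrogen. C6 is its central carbon: it carries H6, a double bond to a nitrogen that bears one unnamed hydrogen, and a single bond to N3. N3 carries H3 and, as its third substituent, the carbonyl carbon of a methacryloyl group, whose alpha carbon bears a methyl group and a methylene end. H3 and H6 stand on neighbouring atoms, joined by N3-C6. Beside the three bonds named at the start, N3-C6 rises to a double bond in the same step. At the saddle point the reacting atoms H3, N3, C6 and H6 form a ring of four atoms. Two molecules come out of the one. One product is dihydrogen, H3 bonded to H6. The other is a carbodiimide: C6 now bears two double bonds, one to N3 and one to the other nitrogen, and N3 is left with C6 and the carbonyl carbon as its two neighbours.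

In this class one molecule passes through the saddle point; its barriers here are measured from the minimum at the reactant end of the path, at B3LYP-D3(BJ)/def2-SVP, on that level's own geometries and harmonic frequencies, the gas ideal at 1 atm, 298.15 K. A Gibbs free energy of activation adds to the electronic barrier the changes in zero-point energy, thermal enthalpy and, times minus the temperature, entropy. For this step the calculation gives 92.4 kcal/mol in electronic energy and 84.4 kcal/mol in free energy: its correction is -8.0 kcal/mol. The entropy term alone comes to -0.2 kcal/mol: a single molecule keeps its translation and nearly all its rotation on the way to the saddle point. 50 steps of the class are counted: their median correction is -7.0 kcal/mol, and four of five run from -8.6 kcal/mol to -6.2 kcal/mol; this step's correction lies inside that range. With only the electronic barrier of a further step in hand: take off 7.0 kcal/mol, keep 1.6 kcal/mol as margin; at least four of five counted steps lay inside. Tried on this step: 92.4 kcal/mol with 7.0 kcal/mol taken off comes to 85.4 kcal/mol; the calculation gives 84.4 kcal/mol: 1.0 kcal/mol off, inside the margin.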